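The bonds at stake carry the labels of `C[C:7](=O)[N:1](C)/[C:2](C)=[N:6]/C1CCC1>>C[C:7](=O)[N:6](C1CCC1)/[C:2](C)=[N:1]/C`: C7-N6 is the one to make, C7-N1 the one to break.

The step drawn here, read from left to right, is a 1,3-shift of an acyl group between the two nitrogens of an amidine.

What is the reactant? It is a neutral molecule with an open-chain core built around C2. This carbon bears a methyl group, a single bond to N1 and a double bond to N6. N1 has three neighbours: C2, a methyl group and C7. N6 has two neighbours: C2 and a cyclobutyl group, a ring of four carbons attached through one of them.

What is the group that changes place? C7 is the carbonyl carbon of an acetyl group. It bears a methyl group and a doubly bonded oxygen, and its third bond goes to N1. The two nitrogens are linked through C2 alone, so the acetyl group has a single atom lying between its old partner and its new one.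

What becomes of the bonds to C2? N1-C2 rises to a double bond, and C2-N6 drops to a single bond. The double bond of the chain thus changes sides at C2, in the opposite sense to the acetyl group.

What is new in the product? It is a neutral isomer of the reactant. N6 now bears three groups: the acetyl group through C7, the cyclobutyl group and C2. N1 now bears two: the methyl group and C2, to which it is doubly bonded.

Counted from the reactant at its lowest located minimum; in this class one molecule passes through the saddle point; all at B3LYP-D3(BJ)/def2-SVP in the gas phase, the geometries and harmonic frequencies too. Vibrations keep half a quantum each even at absolute zero: the zero-point energy; its change on the way to the saddle point goes into the barrier. 30.2 kcal/mol in electronic energy, 28.5 kcal/mol with zero-point energy: a correction of -1.7 kcal/mol. Over 59 counted reactions of the class: a median of -1.7 kcal/mol, -2.0 kcal/mol to -1.4 kcal/mol for four in five. For a further reaction of the class: its electronic barrier less 1.7 kcal/mol, margin 0.3 kcal/mol: enough in at least four of five counted reactions. Here: 30.2 kcal/mol less 1.7 kcal/mol leaves 28.5 kcal/mol, against 28.5 kcal/mol computed: 0.0 kcal/mol apart, inside the margin.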